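In `C[CH:7]=[CH2:2].CN1N[C:3](=O)[C:1]1=O>>CN1N[C:3](=O)[CH:7](C)[CH2:2][C:1]1=O`, the bonds that have to be made and broken are these: C7-C3 forms, C2-C1 forms, and C3-C1 breaks. By its class are meant the steps of two public data sets, computed anew, that share its pattern of bonds formed, broken and changed in order between the same elements. One reactant is propene, `[CH2:2]=[CH:7]C`. Its double bond joins C7 and C2; C7 bears the methyl group and one hydrogen, and C2 is the methylene end with two hydrogens. The other reactant, `CN1N[C:3](=O)[C:1]1=O`, is a ring of four atoms: two nitrogens bonded to each other and two carbonyl carbons, C1 and C3, bonded to each other. C1 is attached to the nitrogen that bears a methyl group, C3 to the nitrogen that bears a hydrogen, and each of the two carbons carries one oxygen by a double bond and no hydrogen. The bond that breaks is the ring bond between the carbonyl carbons, and neither nitrogen is among the atoms whose bonds change. C7 and C2 each meet one of these carbons: C7 pairs with C3, on the side of the nitrogen that bears a hydrogen, and C2 pairs with C1, on the side of the nitrogen that bears the methyl group. C7-C2 drops to a single bond. At the saddle point the reacting atoms C7, C2, C1 and C3 form a ring of four atoms. The product, `C[CH:7]1[CH2:2][C:1](=O)N(C)N[C:3]1=O`, has a new ring of six atoms, in which the propene carbons stand between the two carbonyl carbons: C7 now bears the methyl group, one hydrogen and C3, and C2 is a methylene group bonded to C1. Gas phase, electronic energies, barriers from the separated molecules; the geometries come from B3LYP-D3(BJ)/def2-SVP. The barrier of this step: 55.3 kcal/mol at M06-2X/def2-TZVP; 57.0 kcal/mol at ωB97M-V/def2-TZVP; the move, +1.7 kcal/mol. Over 189 steps of the class, computed alike, that change has a median of +0.1 kcal/mol; its middle eight tenths run from -1.0 kcal/mol to +1.5 kcal/mol: this step lies over the upper end of that span. A small median move, +0.1 kcal/mol: what counts on a next step of this class computed alike is the allowance, 1.4 kcal/mol around the barrier at M06-2X/def2-TZVP with the median added: it held in eight of ten or more of these steps. This step's own sum, 55.4 kcal/mol, misses its barrier at ωB97M-V/def2-TZVP by 1.6 kcal/mol: more than the allowance; with nothing added the two barriers lie 1.7 kcal/mol apart; this step is itself among the 189 steps counted.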